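`C#C[C:3](=[C:5]=O)[CH3:1]`

The ring of atoms in which the bonds change holds four atoms at the saddle point, C1, C3, C5 and H1, and it belongs to the reaction `C#C[C:3](=[C:5]=O)[CH3:1]>>C#C[C:3]([CH:5]=O)=[CH2:1]`. In this step a carbon-hydrogen bond forms, a carbon-hydrogen bond breaks, a carbon-carbon single bond becomes a double bond and a carbon-carbon double bond becomes a single bond; the steps of its class, steps that start from one molecule, taken from a public data set and computed anew, all share this pattern of bonds between the same elements. The class takes in which changing bonds share an atom and leaves out all else in a structure; in size the members go up to 8 non-hydrogen atoms. The reactant, `C#C[C:3]([CH3:1])=[C:5]=O`, is a ketene with five carbon atoms and one oxygen atom. Its branching carbon C3 carries three neighbours: the methyl carbon C1, the ethynyl group and, through a double bond, C5. The ethynyl group stands on C3 through a single bond and has a terminal hydrogen on its triple bond. C5 bears the oxygen atom through another double bond, so two double bonds share C5 and that atom holds no hydrogen. C1 holds three hydrogen atoms, and H1 is one of them. C3 holds none. C1 and C5 are both bonded to C3 and unbonded to each other, so the two carbons that exchange H1 share the neighbour C3. The C1-H1 bond breaks and the C5-H1 bond forms. C3-C1 rises to a double bond, and C3-C5 drops to a single bond. The product, `C#C[C:3](=[CH2:1])[CH:5]=O`, is an aldehyde. C5 now bears the former H1, the oxygen atom and C3; C1 is a methylene end with two hydrogen atoms; C3 bears the ethynyl group beside C1 and C5. B3LYP-D3(BJ)/def2-SVP for energies, geometries and harmonic frequencies alike, an ideal gas at 298.15 K and 1 atm; in this class one molecule passes through the saddle point, and barriers count from the minimum at the reactant end of the path. Three terms lead from the electronic barrier to the free energy of activation: zero-point energy, thermal enthalpy, and minus the temperature times the entropy, each as a change. A correction of -2.9 kcal/mol leads from this step's barrier of 68.3 kcal/mol in electronic energy to 65.4 kcal/mol in free energy. The class is counted over 194 steps: their median correction is -3.8 kcal/mol, and four in five of them fall between -4.5 kcal/mol and -2.9 kcal/mol; the step told here lies at the upper end of that range. The rule to carry over: electronic barrier less 3.8 kcal/mol gives the barrier in free energy, within 0.9 kcal/mol for at least four in five counted steps. What the median correction gives here, 64.5 kcal/mol, misses the computed 65.4 kcal/mol by 0.9 kcal/mol: inside the margin.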